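The question: what does the step `CC(C)[N+:7](=[CH2:3])[CH-:2][CH:5]=[C:10](C)[CH3:9]>>CC(C)[N:7]([CH3:3])/[CH:2]=[CH:5]\[C:10](C)=[CH2:9]` change at its named atoms, and how does it stand within its class? In the reactant, N7 bears a formal positive charge and three groups: an isopropyl group, the methylene carbon C3 by a double bond, and C2, which bears the formal negative charge and one hydrogen. C2 is joined to C5, C5 is doubly bonded to C10, and C10 carries two methyl groups, of which the labelled one, C9, holds H9. As drawn, from left to right, this step is a [1,6] shift of hydrogen from a methyl group, cis to the dipole on the far carbon of the vinyl group, to the methylene end of a vinyl azomethine ylide, giving an N-methyl-1-aminodiene. The product has no formal charges. On its side the H9-C3 bond is new and the H9-C9 bond is gone: H9 passes from C9 to C3. C3 is now a methyl carbon with three hydrogens on N7, and C9 is a methylene end with two hydrogens. N7-C3 drops to a single bond. C9-C10 rises to a double bond, C10-C5 drops to a single bond, and C5-C2 rises to a double bond. The new C5-C2 double bond is drawn with N7 and C10 cis to each other.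

Each reaction energy is taken between the reactant and the product, each at its lowest located minimum; the two levels differ in how the energy is computed, not in the structures: the geometries are those of B3LYP-D3(BJ)/def2-SVP; the energies are electronic, in the gas phase. This step's reaction energy reads -18.1 kcal/mol at B3LYP-D3(BJ)/def2-SVP and -22.6 kcal/mol at ωB97M-V/def2-TZVP: the reaction energy shifts by -4.5 kcal/mol. In this class, with 127 steps counted, the same change of level shifts the reaction energy by -4.5 kcal/mol in the median, by -5.7 kcal/mol to -3.3 kcal/mol in eight of ten; this step, one of those counted, lies inside that span. On a further step of the class, its reaction energy at B3LYP-D3(BJ)/def2-SVP less 4.5 kcal/mol stands for the one at ωB97M-V/def2-TZVP, allowing 1.2 kcal/mol, that span's farthest reach from its median; the margin is on the shift between the two levels alone, not on how accurate either level is. Worked on this step, -18.1 kcal/mol less 4.5 kcal/mol makes -22.6 kcal/mol: the value at ωB97M-V/def2-TZVP, to the tenth; without the median shift the two values lie 4.5 kcal/mol apart.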